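In `C[C:6](=[CH2:3])[C:7](C)(O)[C:4](=O)O` the carbon C7 bears a methyl group, a hydroxyl group and the carboxyl carbon C4. Its neighbour C6 bears a methyl group and is joined by a double bond to the methylene carbon C3. In `C/[C:6]([CH2:3][C:4](=O)O)=[C:7](/C)O` the carboxyl group sits on C3, and the hydroxyl group stands on an alkene carbon. Four changes connect the two drawings. C7-C4 breaks. C4-C3 forms. C6-C3 drops to a single bond. C7-C6 rises to a double bond. The carboxyl carbon thus moves from one end of a three-carbon unit to the other, and the reacting atoms C3, C6, C7 and C4 form a ring of four atoms at the transition state.

What would one expect from the structures alone? The forecaster reasoned that the hydroxyl oxygen could donate toward C7 as the bond to the carboxyl carbon loosens. It reasoned that this should leave an oxygen-supported cation spread over C7, C6 and C3, while the departing carboxyl carbon would be supported by its two oxygens. Cleavage of C7-C4 was therefore expected to come before the making of C4-C3, so that the path would run in two stages over a single barrier. The forecaster thought that the two ends of the step should differ only slightly in energy, so that the transition state would be central. The forecaster argued that a carbon shift of this kind would lack good orbital continuity and that the cation would gain only limited support in a gas-phase medium, so the barrier should be high.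

Two conventions come before the numbers: what follows is electronic energy at B3LYP-D3(BJ)/def2-SVP in the gas phase wherever nothing else is named, with each barrier counted from the minimum at the reactant end of the path, and charges are IAO charges and bond orders are Wiberg bond orders in the IAO basis. The place to look at the start of the path is the pair of contacts that C4 keeps with C7 and C3: 1% into the stretch of the path in which the bonds change, the electronic energy at B3LYP-D3(BJ)/def2-SVP in the gas phase stands at 38.6 kcal/mol above the minimum at the reactant end of the path; C4-C3 is 2.30 Å long (bond order 0.10), C7-C4 is 1.54 Å long (0.89). The next question is how high the top of the profile stands. At the saddle point the calculation finds a barrier of 73.7 kcal/mol in electronic energy above the minimum at the reactant end of the path at B3LYP-D3(BJ)/def2-SVP in the gas phase. A single-point energy on the same geometry yields a barrier of 73.7 kcal/mol in electronic energy above the minimum at the reactant end of the path at ωB97M-V/def2-TZVP//B3LYP-D3(BJ)/def2-SVP in the gas phase. On the height, the blind forecast of 40.0 kcal/mol for the barrier in electronic energy above the minimum at the reactant end of the path at B3LYP-D3(BJ)/def2-SVP in the gas phase was 33.7 kcal/mol too low. Where on the path does this top lie? The transition state comes at 47% of the stretch of the path in which the bonds change. The blind forecast that the transition state would be central holds: judged by how far the bond changes have come, the transition state is central. Beyond the top, the same two contacts of C4 are worth a second look: 77% into the stretch of the path in which the bonds change, the electronic energy at B3LYP-D3(BJ)/def2-SVP in the gas phase stands at 51.0 kcal/mol above the minimum at the reactant end of the path; C4-C3 is 1.64 Å long (bond order 0.85), C7-C4 is 2.09 Å long (0.19). Two questions remain, one on the sequence of the two bonds to C4 and one on the number of stages. For the new bond, C4-C3 reaches half of its change at 45% of the stretch of the path in which the bonds change. For the old one, C7-C4 reaches half of its change at 51% of that stretch. Turning to the sequence: the blind forecast that C7-C4 would change before C4-C3 along the path has the numbers leaning against it: they put C4-C3 ahead, though not by enough on every measure for a firm call. As for the form of the path, the forecast that the path would run in two stages does not hold: along the path the bonds change in one stage.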